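Before any number is trusted, it pays to see what the structures as drawn have to say. In `O[CH2:5][OH:9]` the carbon C5 carries two hydroxyl groups and two hydrogen atoms; one of these hydrogens is H5, and one hydroxyl group is O9 with its hydrogen H9. In `[H]/[N:1]=[N:3]/C` a nitrogen-nitrogen double bond links N1, which bears a hydrogen, to N3, which bears a methyl group. The products are `O[CH:5]=[O:9]` and `C[NH:3][NH2:1]`.

What has to change to get from one side to the other? Two hydrogen atoms pass from one molecule to the other in the same step. C5-H5 breaks and H5-N3 forms. O9-H9 breaks and H9-N1 forms. C5-O9 rises to a double bond, and N3-N1 drops to a single bond. At the saddle point the reacting atoms H5, N3, N1, H9, O9 and C5 form a ring of six atoms.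

How high is the barrier of this double transfer? That question has no answer until a convention is fixed: the level is B3LYP-D3(BJ)/def2-SVP in the gas phase and the energies are given in electronic energy, unless something else is named; a barrier is counted from the separated molecules. The saddle point and the minima on both sides were optimised at this level alone; every other level is a single point on those geometries. Two things then have to be known. How does the barrier respond when the dispersion term is taken out? And what happens on going to ωB97M-V/def2-TZVP?

On the dispersion term, the calculation gives a plain statement: at B3LYP-D3(BJ)/def2-SVP, in electronic energy, the D3(BJ) dispersion term lowers the barrier, counted from the separated molecules, by 4.2 kcal/mol. On the change of level, the calculation finds that in electronic energy in the gas phase, the change from B3LYP-D3(BJ)/def2-SVP to ωB97M-V/def2-TZVP//B3LYP-D3(BJ)/def2-SVP raises the barrier, counted from the separated molecules, by 13.3 kcal/mol.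

With the shifts known, which barriers stand behind them? According to the calculation, the barrier in electronic energy above the separated molecules in the gas phase, always with the saddle point and the minima on both sides as optimised at B3LYP-D3(BJ)/def2-SVP, comes to 17.3 kcal/mol at B3LYP-D3(BJ)/def2-SVP, 21.6 kcal/mol at B3LYP/def2-SVP and 30.6 kcal/mol at ωB97M-V/def2-TZVP.

One question is still open: what does the same change of level do to the energy of the reaction itself? At the geometry's own level the calculation gives a -20.9 kcal/mol reaction energy in electronic energy between the separate, relaxed molecules of the two sides at B3LYP-D3(BJ)/def2-SVP in the gas phase. Next comes a -20.7 kcal/mol reaction energy in electronic energy between the separate, relaxed molecules of the two sides at B3LYP/def2-SVP//B3LYP-D3(BJ)/def2-SVP in the gas phase. The calculation then gives a -18.3 kcal/mol reaction energy in electronic energy between the separate, relaxed molecules of the two sides at ωB97M-V/def2-TZVP//B3LYP-D3(BJ)/def2-SVP in the gas phase.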